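Read the two partners as drawn. The diene `[CH2:1]=[CH:4]/[CH:9]=[CH:3]/C` carries a methyl group on C3, one end of its four-carbon chain, while the other end, C1, is a plain methylene. C9 and C4 sit between them. The other partner, `O=C1[CH:6]=[CH:7]C(=O)C(F)=C1`, is a six-membered ring with two carbonyl groups and two carbon-carbon double bonds. One of these double bonds bears a fluorine. The other, C6-C7, bears only hydrogens, and each of its carbons stands next to a carbonyl group. C7 is next to the carbonyl carbon that also adjoins the fluorine-bearing carbon.

With labels the step is `C/[CH:3]=[CH:9]/[CH:4]=[CH2:1].O=C1C=C(F)C(=O)[CH:7]=[CH:6]1>>C[C@H:3]1[CH:9]=[CH:4][CH2:1][C@H:6]2C(=O)C=C(F)C(=O)[C@@H:7]12`. Two new bonds are needed: C1-C6 forms and C3-C7 forms. Inside the diene, C1-C4 drops to a single bond and C9-C3 drops to a single bond, while C4-C9 rises to a double bond. C6-C7 drops to a single bond as well. The product `C[C@H]1C=CC[C@H]2C(=O)C=C(F)C(=O)[C@@H]12` holds two fused six-membered rings, with the methyl group on the carbon next to a ring-fusion carbon, and the fluorinated double bond is left as it was.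

At the saddle point the reacting atoms form a ring of six atoms, and its shape is endo. This saddle point and the minima on both sides were optimised at B3LYP-D3(BJ)/def2-SVP, and every other level named below is a single point on those structures.

How high is the climb from the two free molecules to this saddle point? And what does the choice of level do to that number? One convention before any energy: energies are given in electronic energy at B3LYP-D3(BJ)/def2-SVP in the gas phase, unless something else is named, and a barrier is counted from the separated molecules.

The shifts come first, starting with the small basis sets. In electronic energy in the gas phase, the change from B3LYP-D3(BJ)/def2-SVP to PBE0-D3(BJ)/def2-SVP//B3LYP-D3(BJ)/def2-SVP lowers the barrier, counted from the separated molecules, by 2.8 kcal/mol. Turning to the next level, in electronic energy in the gas phase, the change from B3LYP-D3(BJ)/def2-SVP to M06-2X/6-31G(d)//B3LYP-D3(BJ)/def2-SVP raises the barrier, counted from the separated molecules, by 3.5 kcal/mol. Then, in electronic energy in the gas phase, the change from B3LYP-D3(BJ)/def2-SVP to ωB97X-D/def2-SVP//B3LYP-D3(BJ)/def2-SVP raises the barrier, counted from the separated molecules, by 3.6 kcal/mol. Keeping that name and taking its other basis set, in electronic energy in the gas phase, the change from B3LYP-D3(BJ)/def2-SVP to ωB97X-D/def2-TZVP//B3LYP-D3(BJ)/def2-SVP raises the barrier, counted from the separated molecules, by 8.0 kcal/mol. For the remaining level, in electronic energy in the gas phase, the change from B3LYP-D3(BJ)/def2-SVP to ωB97M-V/def2-TZVP//B3LYP-D3(BJ)/def2-SVP raises the barrier, counted from the separated molecules, by 7.6 kcal/mol.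

Now the barriers themselves. The geometry's own level has a 3.2 kcal/mol barrier in electronic energy above the separated molecules at B3LYP-D3(BJ)/def2-SVP in the gas phase. The single points then come in the order used for the shifts. The calculation finds a 0.3 kcal/mol barrier in electronic energy above the separated molecules at PBE0-D3(BJ)/def2-SVP//B3LYP-D3(BJ)/def2-SVP in the gas phase. Next stands a 6.7 kcal/mol barrier in electronic energy above the separated molecules at M06-2X/6-31G(d)//B3LYP-D3(BJ)/def2-SVP in the gas phase. After it comes a 6.8 kcal/mol barrier in electronic energy above the separated molecules at ωB97X-D/def2-SVP//B3LYP-D3(BJ)/def2-SVP in the gas phase. The same saddle point shows an 11.2 kcal/mol barrier in electronic energy above the separated molecules at ωB97X-D/def2-TZVP//B3LYP-D3(BJ)/def2-SVP in the gas phase. The series closes with a 10.8 kcal/mol barrier in electronic energy above the separated molecules at ωB97M-V/def2-TZVP//B3LYP-D3(BJ)/def2-SVP in the gas phase.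

What does closing the new ring give back? The computed answer at the geometry's own level is a reaction energy in electronic energy between the separate, relaxed molecules of the two sides at B3LYP-D3(BJ)/def2-SVP in the gas phase that comes to -40.4 kcal/mol. The single points supply a reaction energy in electronic energy between the separate, relaxed molecules of the two sides at PBE0-D3(BJ)/def2-SVP//B3LYP-D3(BJ)/def2-SVP in the gas phase that comes to -50.9 kcal/mol. Then there is a reaction energy in electronic energy between the separate, relaxed molecules of the two sides at M06-2X/6-31G(d)//B3LYP-D3(BJ)/def2-SVP in the gas phase that comes to -46.1 kcal/mol. Beside it stands a reaction energy in electronic energy between the separate, relaxed molecules of the two sides at ωB97X-D/def2-SVP//B3LYP-D3(BJ)/def2-SVP in the gas phase that comes to -49.5 kcal/mol. The next entry is a reaction energy in electronic energy between the separate, relaxed molecules of the two sides at ωB97X-D/def2-TZVP//B3LYP-D3(BJ)/def2-SVP in the gas phase that comes to -41.1 kcal/mol. The list ends with a reaction energy in electronic energy between the separate, relaxed molecules of the two sides at ωB97M-V/def2-TZVP//B3LYP-D3(BJ)/def2-SVP in the gas phase that comes to -42.3 kcal/mol.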